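Read the groups off the drawing: `C[SiH:2](C)[O:1]/[CH:7]=[CH:5]\[CH:4]=[N:3]\c1ccccc1F>>C[SiH:2](C)[N:3](c1ccccc1F)/[CH:4]=[CH:5]\[CH:7]=[O:1]`. On the left, O1 carries a dimethylsilyl group: besides O1, Si2 bears two methyl groups and one hydrogen. O1 is also bonded to C7, a carbon with one hydrogen that is doubly bonded to C5. C5 bears one hydrogen and is singly bonded to C4. C4 also bears one hydrogen and is doubly bonded to N3, which makes this end of the molecule an imine. The only other group on N3 is an ortho-fluorophenyl ring, with the fluorine on the ring carbon next to the one bound to N3. The chain from O1 through C7, C5 and C4 to N3 is open: none of these five atoms lies in a ring as drawn. Both molecules are neutral, with no formal charge on any atom.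

As drawn, from left to right, this step is a 1,5-shift of a silyl group from oxygen to nitrogen.

The N3-Si2 bond forms and the O1-Si2 bond breaks. Along the chain, C7-O1 rises to a double bond and C4-C5 rises to a double bond. N3-C4 drops to a single bond, and C5-C7 drops to a single bond. The product has an aldehyde at C7, and N3 is now a tertiary nitrogen bearing Si2, C4 and the aryl ring.

Counted from the reactant at its lowest located minimum: electronic energies, gas phase, geometries from B3LYP-D3(BJ)/def2-SVP throughout.

This step's barrier reads 8.5 kcal/mol at M06-2X/def2-TZVP and 6.5 kcal/mol at ωB97M-V/def2-TZVP, a move by -2.0 kcal/mol.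

Among the 64 steps of its class computed alike the median move is -1.2 kcal/mol; between -1.8 kcal/mol and -0.7 kcal/mol lie eight of ten: this step lies under the lower end of that span.

For a next step of this class computed alike, add the class's median to its barrier at M06-2X/def2-TZVP and allow 0.6 kcal/mol either way for the barrier at ωB97M-V/def2-TZVP: it held in eight of ten or more of these steps.

If nothing is added, this step's barrier at M06-2X/def2-TZVP is 2.0 kcal/mol off the one at ωB97M-V/def2-TZVP; the class's median added gives a sum of 7.3 kcal/mol, 0.8 kcal/mol away: outside the allowance.

This step is one of the 64 steps counted.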